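`C/C(c1ccncc1)=[C:8]1/[CH2:9][C:1](=O)[O:5]1`

A: Start with the ring. It has four atoms: C8, C9, C1 and O5. C1 carries the carbonyl oxygen, and C9 is a methylene between C1 and C8.

B: And C8?

A: C8 is bonded to the ring oxygen O5 and carries an exocyclic double bond. The far carbon of that double bond bears a methyl group and a pyridine ring.

B: Write out the whole step.

A: As drawn, it is `C/C(c1ccncc1)=[C:8]1/[CH2:9][C:1](=O)[O:5]1>>CC(c1ccncc1)=[C:8]=[O:5].O=[C:1]=[CH2:9]`.

B: What kind of step is that?

A: The step drawn here, read from left to right, is a [2+2] cycloreversion of a 4-alkylidene beta-lactone to two ketenes.

B: Which bonds change?

A: C9-C8 and C1-O5 break. C9-C1 rises to a double bond, and O5-C8 rises to a double bond, so each fragment leaves as a ketene.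

B: What would one expect from the structures alone, on where the step ends?

A: The forecaster reasoned that the two ketenes should lie above the closed ring. It argued that the ring would keep a strong carbon-oxygen single bond and an ester-like carbonyl. It expected the methyl group and the conjugating pyridine ring to soften that penalty.

B: And on the climb?

A: The forecaster reasoned that the barrier should exceed the reaction energy. It argued that orbital symmetry would disfavour the simplest concerted path. It expected the pyridine ring and the methyl group to shave something off the climb.

B: Then the count itself. On what terms is it made?

A: The level is ωB97M-V/def2-TZVP//B3LYP-D3(BJ)/def2-SVP in the gas phase and the energies are given in electronic energy, unless something else is named; a barrier is counted from the reactant at its lowest located minimum.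

B: How high is the saddle point?

A: The calculation gives a 48.7 kcal/mol barrier in electronic energy above the reactant at its lowest located minimum at ωB97M-V/def2-TZVP//B3LYP-D3(BJ)/def2-SVP in the gas phase. The blind forecast of 45.0 kcal/mol for the barrier in electronic energy above the reactant at its lowest located minimum at ωB97M-V/def2-TZVP//B3LYP-D3(BJ)/def2-SVP in the gas phase came out 3.7 kcal/mol too low.

B: From where else can that climb be counted?

A: The minimum at the reactant end of the path is a starting point of its own, and it carries a 48.7 kcal/mol barrier in electronic energy above the minimum at the reactant end of the path at ωB97M-V/def2-TZVP//B3LYP-D3(BJ)/def2-SVP in the gas phase.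

B: What do other levels give over the same structures?

A: Keeping the structures of the saddle point and of the minima on both sides as B3LYP-D3(BJ)/def2-SVP gave them, the barrier in electronic energy above the reactant at its lowest located minimum in the gas phase is 46.2 kcal/mol at B3LYP-D3(BJ)/def2-SVP, 50.4 kcal/mol at PBE0-D3(BJ)/def2-SVP, 47.0 kcal/mol at PBE0-D3(BJ)/def2-TZVP and 48.7 kcal/mol at ωB97M-V/def2-TZVP.

B: And measured from the level of the geometry?

A: Going from B3LYP-D3(BJ)/def2-SVP to PBE0-D3(BJ)/def2-SVP//B3LYP-D3(BJ)/def2-SVP, in electronic energy in the gas phase, raises the barrier, counted from the reactant at its lowest located minimum, by 4.2 kcal/mol. Going from B3LYP-D3(BJ)/def2-SVP to PBE0-D3(BJ)/def2-TZVP//B3LYP-D3(BJ)/def2-SVP, in electronic energy in the gas phase, moves the barrier, counted from the reactant at its lowest located minimum, by 0.8 kcal/mol, which counts as about the same.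

B: What happens with a continuum around the molecule?

A: Acetonitrile comes first, in two models. Going from the gas phase to a conductor-like polarizable continuum model of acetonitrile at B3LYP-D3(BJ)/def2-SVP, in electronic energy, lowers the barrier, counted from the reactant at its lowest located minimum, by 5.0 kcal/mol. Going from the gas phase to the SMD (solvation model based on density) continuum model of acetonitrile at B3LYP-D3(BJ)/def2-SVP, in electronic energy, lowers the barrier, counted from the reactant at its lowest located minimum, by 4.6 kcal/mol.

B: And toluene?

A: Going from the gas phase to a conductor-like polarizable continuum model of toluene at B3LYP-D3(BJ)/def2-SVP, in electronic energy, lowers the barrier, counted from the reactant at its lowest located minimum, by 2.6 kcal/mol. Going from the gas phase to the SMD (solvation model based on density) continuum model of toluene at B3LYP-D3(BJ)/def2-SVP, in electronic energy, lowers the barrier, counted from the reactant at its lowest located minimum, by 1.7 kcal/mol.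

B: Where does the step lead?

A: The path closes on a reaction energy of 23.6 kcal/mol in electronic energy between the minima at the two ends of the path at ωB97M-V/def2-TZVP//B3LYP-D3(BJ)/def2-SVP in the gas phase. The geometry's own level shows a reaction energy of 21.9 kcal/mol in electronic energy between the minima at the two ends of the path at B3LYP-D3(BJ)/def2-SVP in the gas phase. The two sides come to a reaction energy of 28.1 kcal/mol in electronic energy between the separate, relaxed molecules of the two sides at ωB97M-V/def2-TZVP//B3LYP-D3(BJ)/def2-SVP in the gas phase. The blind forecast of 18.0 kcal/mol for the reaction energy in electronic energy between the separate, relaxed molecules of the two sides at ωB97M-V/def2-TZVP//B3LYP-D3(BJ)/def2-SVP in the gas phase came out 10.1 kcal/mol too low.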